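Both paths start from the same two molecules. One is `[CH:9]#[N+:4][CH2-:8]`, a chain of three heavy atoms with the positive nitrogen N4 in the middle: C9 carries one hydrogen and a triple bond to N4, and C8 is a methylene end with the negative charge. The other is `C[C:6]#[C:2]c1ccoc1`, where a methyl group stands on C6, a furan ring stands on C2, and C2-C6 is a triple bond. Each path joins the two carbon ends of the chain to the two carbons of that triple bond. Two new carbon-carbon bonds form in each path, and C2-C6 is drawn as a double bond on the product side. Each product as drawn holds a new five-membered ring made of one nitrogen and four carbons, with the furan ring and the methyl group as its substituents.

The fork lies in which end meets which carbon. A chemist who wants one of these rings cares about exactly that, as it places the furan ring. Path 2 is drawn as `[CH:9]#[N+:4][CH2-:8].C[C:6]#[C:2]c1ccoc1>>C[C:6]1=[C:2](c2ccoc2)[CH:9]=[N:4][CH2:8]1`: C9-C2 forms and C8-C6 forms. The furan-bearing carbon C2 ends up beside C9, the carbon that carries the double bond to nitrogen in the product, and the methylene C8 ends up on the methyl-bearing carbon C6. Path 1 is drawn as `[CH:9]#[N+:4][CH2-:8].C[C:6]#[C:2]c1ccoc1>>C[C:6]1=[C:2](c2ccoc2)[CH2:8][N:4]=[CH:9]1`: C9-C6 forms and C8-C2 forms. Here the methylene C8 ends up on the furan-bearing carbon C2, and C9 ends up on C6.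

Several things are open. How far have the new bonds come at each transition state? Does one bond of a pair run out in front of its partner? How high is each barrier from the shared starting point? And how much energy does each path let go on the way to its ring?

The bonds come up for inspection now, and the bond orders are of Wiberg's kind, in the IAO basis, at B3LYP-D3(BJ)/def2-SVP. Take path 2 and its pair. C9-C2 has made 18% of its change in bond order at the transition state of path 2, and C8-C6 has made 21% of its change in bond order. Does one of the two run out in front? At the transition state of path 2, C8-C6 and C9-C2 are about equally far along.

Path 1 has its own pair to look at. C9-C6 has made 21% of its change in bond order at the transition state of path 1, and C8-C2 has made 19% of its change in bond order. The same question applies here, and at the transition state of path 1, C9-C6 and C8-C2 are about equally far along.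

Where do these saddle points sit on the way from the two molecules to the ring? In the calculation, the transition state is early in both paths. Set next to each other, the two paths are about the same in the mean share of their change in bond order that the two forming bonds have made and the synchronicity, all at the transition state.

Now the energies. What follows is electronic energy at ωB97M-V/def2-TZVP on geometries from B3LYP-D3(BJ)/def2-SVP in the gas phase wherever nothing else is named, with each barrier counted from the separated molecules. How high are the two barriers? The barrier in electronic energy above the separated molecules at ωB97M-V/def2-TZVP//B3LYP-D3(BJ)/def2-SVP in the gas phase on path 2, 12.3 kcal/mol, and that on path 1, 11.5 kcal/mol, are about the same. Put as a single gap, the barrier in electronic energy above the separated molecules at ωB97M-V/def2-TZVP//B3LYP-D3(BJ)/def2-SVP in the gas phase of path 1 and that of path 2 lie 0.8 kcal/mol apart, which counts as about the same. On the fork itself, path 1 and path 2 lie too close to name a winner.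

That leaves the two rings at the end of the paths. How much energy comes out on reaching each one? The reaction energy in electronic energy between the separate, relaxed molecules of the two sides at ωB97M-V/def2-TZVP//B3LYP-D3(BJ)/def2-SVP in the gas phase on path 2, -93.5 kcal/mol, and that on path 1, -94.0 kcal/mol, are about the same.

One last look at the barriers, this time from the method that built the geometries: the barrier in electronic energy above the separated molecules at B3LYP-D3(BJ)/def2-SVP in the gas phase on path 2, 10.2 kcal/mol, and that on path 1, 9.4 kcal/mol, are about the same.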